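`C[C:5](C)=[N:6][C@H:1](O)[NH2:2]`

Two bonds carry this rearrangement: C5-N2 forms and C1-N2 breaks. In the starting material `C[C:5](C)=[N:6][C@H:1](O)[NH2:2]` the amino nitrogen N2 sits on C1, the carbon that also bears the hydroxyl group and is tied through N6 to the dimethyl-substituted carbon C5. In the product `C[C:5](C)(/[N:6]=[CH:1]/O)[NH2:2]` the amino group stands on C5 instead. As drawn, C5-N6 drops to a single bond, while C1-N6 rises to a double bond. So the amino group hops from one neighbour of N6 to the other, and the double bond changes sides.

At the saddle point the reacting atoms C1, N2, C5 and N6 form a ring of four atoms. The saddle point and the minima on both sides of it were optimised at B3LYP-D3(BJ)/def2-SVP; the other levels are single points on those structures.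

What does a synthetic chemist want to learn from this? How high is the climb for such a shift of an amino group? And how does the number come out when another level is asked about the same path?

A word on conventions comes before any energy: unless something else is named, an energy here is an electronic energy at B3LYP-D3(BJ)/def2-SVP in the gas phase, and a barrier is counted from the minimum at the reactant end of the path.

For the climb, with the saddle point and the minima on both sides kept as optimised at B3LYP-D3(BJ)/def2-SVP, the barrier in electronic energy above the minimum at the reactant end of the path in the gas phase comes to 53.7 kcal/mol at B3LYP-D3(BJ)/def2-SVP, 54.6 kcal/mol at B3LYP/def2-SVP and 54.6 kcal/mol at M06-2X/def2-TZVP.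

The reaction energy is the next thing to look at. At the geometry's own level the calculation finds a -4.2 kcal/mol reaction energy in electronic energy between the minima at the two ends of the path at B3LYP-D3(BJ)/def2-SVP in the gas phase. Leaving out the dispersion term gives a -3.6 kcal/mol reaction energy in electronic energy between the minima at the two ends of the path at B3LYP/def2-SVP//B3LYP-D3(BJ)/def2-SVP in the gas phase. The third level returns a -3.7 kcal/mol reaction energy in electronic energy between the minima at the two ends of the path at M06-2X/def2-TZVP//B3LYP-D3(BJ)/def2-SVP in the gas phase.

Now the shifts in the barrier. As for the dispersion term, at B3LYP-D3(BJ)/def2-SVP, in electronic energy, the D3(BJ) dispersion term moves the barrier, counted from the minimum at the reactant end of the path, by 0.8 kcal/mol, which counts as about the same. Then the third level: set against B3LYP-D3(BJ)/def2-SVP, M06-2X/def2-TZVP//B3LYP-D3(BJ)/def2-SVP moves the barrier, counted from the minimum at the reactant end of the path, by 0.8 kcal/mol, which counts as about the same, both in electronic energy in the gas phase.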